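`COC(=O)O[C:5]1=[CH:4][C@H:6](c2ccccc2)[N:2]=[N:3][CH2:1]1>>COC(=O)O[C:5](/[CH:4]=[CH:6]/c1ccccc1)=[CH2:1].[N:2]#[N:3]`

`CCC(=O)[C:5]1=[CH:4][C@@H:6](c2ccccc2)[N:2]=[N:3][CH2:1]1>>CCC(=O)[C:5](/[CH:4]=[CH:6]/c1ccccc1)=[CH2:1].[N:2]#[N:3]`

The pair shown is made of two reactions of a single class: from left to right as drawn, a retro-Diels-Alder loss of dinitrogen from a 3,6-dihydropyridazine to a diene each time.

The single change between the two structures is the group on C5: the methoxycarbonyloxy member carries a methoxycarbonyloxy group there, joined to C5 through an oxygen, and the propanoyl member carries a propanoyl group, joined to C5 through its carbonyl carbon. On the left-hand side of each reaction stands one molecule, a six-membered ring of C1, C5, C4, C6, N2 and N3. C1 is a methylene, C4 bears one hydrogen, and C6 bears one hydrogen and the phenyl ring; one double bond joins C4 and C5, and another joins N2 and N3. On the right-hand side of each reaction stand two molecules: dinitrogen, made of N2 and N3, and an open-chain diene with a methylene end at C1 and the phenyl ring at the other end, on C6. In both members C6-N2 and C1-N3 break, which opens the ring. C1-C5 rises to a double bond. C4-C6 rises to a double bond as well, with C5 and the phenyl ring trans across it. C4-C5 drops to a single bond, and N2-N3 rises to a triple bond. The changed group sits on C5 on both sides. C5 is itself an atom whose bonds change: on the left-hand side it stands next to C1, which loses its bond to N3, and on the right-hand side it is the inner diene carbon between C1 and C4.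

Reaction energies are ranked with their signs, the more negative being the lower, and not ranked at 1.0 kcal/mol or less apart; a reaction energy is, for both members, the difference between the separate, relaxed molecules of the two sides, left-hand side subtracted from right-hand side; structures are not part of the comparison: reactants and products are those optimised at B3LYP-D3(BJ)/def2-SVP for both levels; what is compared throughout is the electronic reaction energy in the gas phase. At M06-2X/def2-TZVP the methoxycarbonyloxy member shows a reaction energy of -41.2 kcal/mol, the propanoyl member one of -38.8 kcal/mol: a difference of 2.4 kcal/mol, and the methoxycarbonyloxy member lies lower. For the reaction energy at ωB97M-V/def2-TZVP the calculation returns -38.9 kcal/mol for the methoxycarbonyloxy member and -36.8 kcal/mol for the propanoyl member: the methoxycarbonyloxy member is lower in reaction energy by 2.1 kcal/mol. The difference, the propanoyl member's reaction energy less the methoxycarbonyloxy member's, is itself a reaction energy: that of a formal exchange, the propanoyl member's reaction run forwards and the methoxycarbonyloxy member's run backwards. Between M06-2X/def2-TZVP and ωB97M-V/def2-TZVP the shifts in reaction energy are +2.3 kcal/mol for the methoxycarbonyloxy member, +2.0 kcal/mol for the propanoyl member; the difference reads +2.4 kcal/mol at M06-2X/def2-TZVP and +2.1 kcal/mol at ωB97M-V/def2-TZVP and so changes by 0.3 kcal/mol. The count for this class covers 315 pairs built from 253 reactions: 0.3 kcal/mol is the median size of a difference's change, 1.2 kcal/mol that of a reaction energy's shift; in eight pairs out of ten the change is 0.6 kcal/mol or less; for the 227 pairs that can be ranked at M06-2X/def2-TZVP, the ranking at ωB97M-V/def2-TZVP is the same in 211, reversed in none and too close to call in 16; this pair is part of that count. If a further pair from the class is to be judged, the difference at M06-2X/def2-TZVP serves as the estimate at ωB97M-V/def2-TZVP, to within 0.6 kcal/mol eight times out of ten; the lower member stays the lower in 211 of 227 pairs that can be ranked; the 0.3 kcal/mol of a difference compares with 1.2 kcal/mol for a reaction energy on its own: at least double; the counts compare one setting with the other and give no verdict on either level. Held against that rule, this pair's difference changes by 0.3 kcal/mol, within the rule's 0.6 kcal/mol; the methoxycarbonyloxy member stays the lower member, at M06-2X/def2-TZVP and at ωB97M-V/def2-TZVP.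

How often such an estimate holds was counted on some computed cases of the class; for further cases it may hold less often.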